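`C[C:5]#[N+:6][O-:1].C/[CH:3]=[N:8]/c1ccccc1>>C[C:5]1=[N:6][O:1][C@H:3](C)[N:8]1c1ccccc1`

`[CH:5]#[N+:6][O-:1].C/[CH:3]=[N:8]/c1ccccc1>>C[C@@H:3]1[O:1][N:6]=[CH:5][N:8]1c1ccccc1`

Read from left to right, both reactions drawn here are of one class: each is a 1,3-dipolar cycloaddition of a nitrile oxide to an imine.

Both reactions start from the same imine and use the same set of reacting atoms. In the imine, N8-C3 is a double bond, C3 bears a methyl group and a hydrogen, and N8 bears a phenyl group. Its partner in each reaction is a nitrile oxide, a chain of the three atoms C5, N6 and O1, drawn with a triple bond C5-N6, a positive charge on N6 and a negative charge on O1. In the methyl member and the hydrogen member alike, two bonds form: C5-N8 and O1-C3. N8-C3 drops to a single bond, and C5-N6 is drawn as a double bond in the product. No bond breaks as drawn, and all atoms of both partners stand in the product. The one group that is changed sits on C5, an atom that gains a bond: the methyl member has a methyl group there, the hydrogen member a hydrogen atom. Each product is a neutral ring of five atoms, joined in the sequence O1, N6, C5, N8, C3. In it, C5 retains the changed group, and C3 bears O1, N8, its methyl group and a hydrogen.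

A gap is called only where it is larger than 1.0 kcal/mol; the energies at both levels rest on the geometries optimised at B3LYP-D3(BJ)/def2-SVP; a barrier means, for both members, the height above the separated molecules; the kind of energy and the medium stay the same throughout: electronic energy, in the gas phase. The barriers at B3LYP-D3(BJ)/def2-SVP are 5.5 kcal/mol for the methyl member and 8.0 kcal/mol for the hydrogen member: the two lie 2.5 kcal/mol apart, and the methyl member has the lower barrier. For the methyl member the barrier at ωB97M-V/def2-TZVP is 8.8 kcal/mol, for the hydrogen member it is 11.6 kcal/mol, a gap of 2.8 kcal/mol with the methyl member as the lower. The methyl member's barrier moves by +3.3 kcal/mol from B3LYP-D3(BJ)/def2-SVP to ωB97M-V/def2-TZVP, the hydrogen member's by +3.6 kcal/mol; the hydrogen member's barrier less the methyl member's makes a gap of +2.5 kcal/mol before the change and of +2.8 kcal/mol after, a move of 0.3 kcal/mol. With 70 pairs of 61 reactions of this class counted, 4.0 kcal/mol is the median size of a barrier's move and 0.6 kcal/mol that of a gap's; eight of ten gaps move by 1.0 kcal/mol or less; the order that is called at B3LYP-D3(BJ)/def2-SVP, in 59 pairs, stands at ωB97M-V/def2-TZVP in 45, is turned round in 1 and is too close to call in 13; the count takes in this pair too. Turning to a further pair of the class, the estimate of the gap at ωB97M-V/def2-TZVP is the gap at B3LYP-D3(BJ)/def2-SVP, to within 1.0 kcal/mol in eight cases of ten; a barrier by itself moves by 4.0 kcal/mol in the median, at least twice as far as a gap (0.6 kcal/mol); the 1.0 kcal/mol comes from the spread of the gaps' moves and says nothing of the error of either level. With 0.3 kcal/mol, the move of this pair's gap lies within the allowance of 1.0 kcal/mol; the pair's order holds: the methyl member has the lower barrier at B3LYP-D3(BJ)/def2-SVP and at ωB97M-V/def2-TZVP.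

How often such an estimate holds was counted on some computed cases of the class; for further cases it may hold less often.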